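In `[CH2:7]=[S+:9][O-:5].O=[N+]([O-])c1ccc([C:2]#[CH:4])cc1>>O=[N+]([O-])c1ccc([C:2]2=[CH:4][O:5][S:9][CH2:7]2)cc1`, the groups on the reacting atoms can be read directly off the structures. On the alkyne, C2 carries a benzene ring with a nitro group para to it, and C4, the open end of the triple bond, carries one hydrogen. On the other partner, C7 is a methylene end with two hydrogens. S9 stands in the middle of a three-atom chain, doubly bonded to C7 and singly bonded to O5, with a formal positive charge on S9 and a formal negative charge on O5. As drawn, from left to right, this step is a 1,3-dipolar cycloaddition of a sulfine (a thiocarbonyl oxide) to an alkyne.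

The chain C7, S9, O5 adds across the two alkyne carbons through its two end atoms. C7 joins C2, the carbon that bears the aryl ring, and O5 joins C4, the carbon that bears the hydrogen. Two bonds form, C7-C2 and O5-C4. C7-S9 drops to a single bond, and C2-C4 drops to a double bond. Neither partner loses an atom. At the saddle point the reacting atoms form a ring of five atoms.

The product holds a new five-membered ring, closed by the two new bonds. In it C2 bears the aryl ring, C7 and the double bond to C4, C4 bears its hydrogen and O5, and S9 links C7 to O5. The formal charges on S9 and O5 are gone.

Barriers from the separated molecules, in electronic energy, in the gas phase, on geometries optimised at B3LYP-D3(BJ)/def2-SVP. At B3LYP-D3(BJ)/def2-SVP this step's barrier is 12.4 kcal/mol, at B3LYP-D3(BJ)/def2-TZVP 20.0 kcal/mol: a move by +7.6 kcal/mol. For that change the class's median is +8.2 kcal/mol over 511 steps computed alike; eight of ten lie between +6.9 kcal/mol and +9.8 kcal/mol; this step lies inside that span. A next step of this class computed alike: its barrier at B3LYP-D3(BJ)/def2-SVP plus the class's median, give or take 1.6 kcal/mol, is what to expect at B3LYP-D3(BJ)/def2-TZVP: it held in eight of ten or more of these steps. For this step the sum is 20.6 kcal/mol and the barrier at B3LYP-D3(BJ)/def2-TZVP 20.0 kcal/mol: 0.6 kcal/mol apart, within the allowance.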